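Let us put the two molecules on the board and read them as drawn. The first is `C=C=[C:2]=[CH2:5]`, a chain of four carbons joined by three double bonds in a row; C5 is a methylene end and C2 is its neighbour inside the chain. The second is `C/[CH:3]=[CH:8]\[NH2:9]`: C3 bears a methyl group and is doubly bonded to C8, and C8 bears the amino nitrogen N9, which holds H9. The product is `[H]/[N:9]=[CH:8]/[CH:3](C)[C:2](=C=C)[CH3:5]`.

Now we go through the bonds. C3-C2 forms, and H9-C5 forms, while N9-H9 breaks. N9-C8 rises to a double bond, C8-C3 drops to a single bond, and C5-C2 drops to a single bond. At the saddle point the reacting atoms H9, C5, C2, C3, C8 and N9 form a ring of six atoms. The methyl group stays on C3, and the two remaining double bonds of the chain stay next to C2.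

How high is the climb to that saddle point, and how much does the number move when we change the level? We fix our convention once: the level is B3LYP-D3(BJ)/def2-SVP in the gas phase and the energies are given in electronic energy, unless something else is named; a barrier is counted from the separated molecules. For the geometry's own level, the calculation gives a barrier in electronic energy above the separated molecules at B3LYP-D3(BJ)/def2-SVP in the gas phase that comes to 19.9 kcal/mol.

What is left of that number when the dispersion term is taken away? The calculation then gives a barrier in electronic energy above the separated molecules at B3LYP/def2-SVP//B3LYP-D3(BJ)/def2-SVP in the gas phase that comes to 27.2 kcal/mol. As the calculation has it, at B3LYP-D3(BJ)/def2-SVP, in electronic energy, the D3(BJ) dispersion term lowers the barrier, counted from the separated molecules, by 7.3 kcal/mol.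

Next we take the remaining level, again as a single point on the same set of optimised structures. Here the calculation gives a barrier in electronic energy above the separated molecules at ωB97M-V/def2-TZVP//B3LYP-D3(BJ)/def2-SVP in the gas phase that comes to 25.3 kcal/mol. Set against where we started, in electronic energy in the gas phase, the change from B3LYP-D3(BJ)/def2-SVP to ωB97M-V/def2-TZVP//B3LYP-D3(BJ)/def2-SVP raises the barrier, counted from the separated molecules, by 5.5 kcal/mol.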